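How high is the barrier of the step `[H]/N=C(/[CH:5]=[O:2])[C:9](C)([OH:3])[CH3:1]>>[H]/N=C(/[CH:5]([OH:2])[CH3:1])[C:9](C)=[O:3]`, and which bonds change in it? The imine carbon of the open-chain reactant has two carbon neighbours: the aldehyde carbon C5, which bears one hydrogen and a double bond to O2, and the tertiary alcohol carbon C9, which bears the hydroxyl oxygen O3 with its hydrogen H3, the methyl carbon C1 and a further methyl group. A carbon-carbon bond forms, a hydrogen-oxygen bond forms, a carbon-carbon bond breaks, a hydrogen-oxygen bond breaks, a carbon-oxygen single bond becomes a double bond and a carbon-oxygen double bond becomes a single bond: this step and the other members of its class, steps that start from one molecule, taken from two public data sets and computed anew, share this pattern of bonds. Membership goes by the changing bonds and by which of them share an atom, not by what else the molecule bears; the largest member has 10 non-hydrogen atoms. The methyl carbon C1 changes its carbon partner: C1-C9 breaks and C5-C1 forms. The hydroxyl hydrogen H3 changes its oxygen partner in the same step: O3-H3 breaks and O2-H3 forms. C9-O3 rises to a double bond, and C5-O2 drops to a single bond. At the saddle point the reacting atoms C1, C5, O2, H3, O3 and C9 form a ring of six atoms. In the product, C5 is a secondary alcohol carbon that bears the new methyl group, one hydrogen and the new hydroxyl group O2-H3, and C9 is a ketone carbon that bears O3 and one methyl group. Electronic energies in the gas phase, barriers from the minimum at the reactant end of the path; both levels on geometries from B3LYP-D3(BJ)/def2-SVP. This step's barrier is 62.6 kcal/mol at B3LYP/def2-SVP and 61.6 kcal/mol at B3LYP-D3(BJ)/def2-SVP: it moves by -1.0 kcal/mol. Its class, 178 steps computed alike, has a median of -0.9 kcal/mol for that change, with eight of ten from -1.9 kcal/mol to 0.0 kcal/mol: this step lies inside that span. A median move of -0.9 kcal/mol is less than the scatter around it: the allowance counts for more than the median; take the barrier at B3LYP/def2-SVP of a next step computed alike and add the median of its class; the barrier at B3LYP-D3(BJ)/def2-SVP should lie within 1.0 kcal/mol of that: eight of ten or more of the counted steps lay inside. Left as it stands, this step's 62.6 kcal/mol at B3LYP/def2-SVP lies 1.0 kcal/mol from its barrier at B3LYP-D3(BJ)/def2-SVP; the class's median added gives a sum of 61.7 kcal/mol, 0.1 kcal/mol away: within the allowance. The 178 steps counted include this step. This step's barrier is better taken from ωB97M-V/def2-TZVP, which on the same geometries gives 69.8 kcal/mol.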